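One bond has to be made in `Clc1ccccc1/[N:6]=[CH:1]/[CH:2]=[N+:5]=[N-:8]>>Clc1ccccc1-[n:6]1[n:8][n:5][cH:2][cH:1]1`, N6-N8, and as drawn none has to be broken. Reading the reactant from the left, a benzene ring with a chlorine substituent is bonded to N6, N6 is doubly bonded to C1, and C1 is singly bonded to C2. C2 is doubly bonded to N5, and N5 is doubly bonded to the terminal N8. As drawn, from left to right, this step is a ring closure of an alpha-diazoimine to a 1,2,3-triazole. In the reactant, N5 bears a formal positive charge and N8 a formal negative charge, while C1 and C2 each carry one hydrogen. N6 and N8 are the two ends of a chain of five atoms, N6, C1, C2, N5 and N8, and the new bond joins these ends. The product `Clc1ccccc1-[n:6]1[cH:1][cH:2][n:5][n:8]1` holds a five-membered ring of three nitrogens and two carbons. Its drawing carries no formal charges. In that ring N8 is bonded to N6 and N5, N5 is bonded to N8 and C2, and C1 stands between C2 and N6. The benzene ring with its chlorine remains on N6 on both sides of the arrow. Bond orders are Wiberg bond orders in the IAO basis and charges are IAO charges. Drawn with alternating bonds, the new ring has a double bond between C1 and C2. C1-C2 rises to a double bond, and N6-C1 and C2-N5 each drop to a single bond.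

The path can now be followed from the reactant end. Barriers are counted from the minimum at the reactant end of the path; unless something else is named they are given in electronic energy, in the gas phase, at B3LYP-D3(BJ)/def2-SVP. The bond to watch is N6-N8. At 25% of the stretch of the path in which the bonds change the electronic energy at B3LYP-D3(BJ)/def2-SVP in the gas phase is 6.7 kcal/mol above the minimum at the reactant end of the path, with N6-N8 at 2.35 Å (bond order 0.26). Where does the transition state lie? The transition state comes at 30% of the stretch of the path in which the bonds change. How high is the climb to it? The calculation gives a barrier of 6.7 kcal/mol in electronic energy above the minimum at the reactant end of the path at B3LYP-D3(BJ)/def2-SVP in the gas phase. Beside it stands a barrier of 9.4 kcal/mol in electronic energy above the minimum at the reactant end of the path at ωB97M-V/def2-TZVP//B3LYP-D3(BJ)/def2-SVP in the gas phase. How far has the bond change come at the transition state? Judged by how far the bond change has come at the transition state, 20% (under 40% early, over 60% late), the transition state is early; the per cent of the stretch says where it lies on the way, which is another measure. Along the path the bonds change in one stage. Where along the stretch does N6-N8 reach the middle of its change? N6-N8 reaches half of its change at 64% of the stretch of the path in which the bonds change. The bond to look at next is again N6-N8. At 76% of the stretch of the path in which the bonds change the electronic energy at B3LYP-D3(BJ)/def2-SVP in the gas phase is 0.3 kcal/mol above the minimum at the reactant end of the path, with N6-N8 at 1.73 Å (bond order 0.81). At 76% of that stretch the path is not yet at its end: the energy there lies 17.5 kcal/mol above the minimum at the product end of the path. The step comes with a -17.2 kcal/mol reaction energy in electronic energy between the minima at the two ends of the path at B3LYP-D3(BJ)/def2-SVP in the gas phase.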